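In `CCC(=O)c1ccc([C:6]#[N+:7][S-:9])cc1.Cl[C:2]#[CH:1]>>CCC(=O)c1ccc(-[c:6]2[n:7][s:9][c:2](Cl)[cH:1]2)cc1` the bonds to make are C6-C1 and S9-C2, and no bond breaks outright. C6-N7 and C1-C2 are the other two to keep an eye on: each is a triple bond as drawn on the left and a ring bond as drawn on the right.

Note to self: read the left side atom by atom. One reactant is a benzene ring with two groups para to each other. One of these groups is a propanoyl group, a ketone with an ethyl end, and it appears unchanged on both sides of the arrow. The other group is the chain of C6, N7 and S9: C6 is bonded to the benzene ring, N7 carries a formal plus charge and S9 carries a formal minus charge. The other reactant is chloroethyne, with C2 bearing the chlorine and C1 bearing the hydrogen.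

That makes three ring atoms from one reactant and two from the other. The product has a five-membered ring, with sulfur and nitrogen next to each other. Going round it: C6, N7, S9, C2, C1, and back to C6. The drawing fixes the orientation: C6 bonds to the hydrogen-bearing carbon C1, and S9 bonds to the chlorine-bearing carbon C2. The chlorine therefore ends up on the ring carbon next to sulfur, and the benzene ring on the ring carbon next to nitrogen. N7 gains no new partner, and the product as drawn has no formal charges. C6-C1 and S9-C2 form in the same step.

How high is the pass from the complex of the two reactants to this ring?

Each number in a solvent rests on single points at the gas-phase geometries, in electronic energy at B3LYP-D3(BJ)/def2-SVP, and is set against the gas phase; the barrier is counted from the complex of the two partners; up to 0.5 kcal/mol counts as about the same. For this step the calculation gives a barrier of 13.8 kcal/mol in the gas phase. With the conductor-like model, acetonitrile raises the barrier by 1.4 kcal/mol; toluene raises it by 0.8 kcal/mol. With SMD, acetonitrile raises the barrier by 1.0 kcal/mol; toluene raises it by 0.5 kcal/mol: the second counts as about the same as in the gas phase. Which of the two continuum models is used, the conductor-like one or SMD, moves the barrier by no more than 0.5 kcal/mol for either solvent. Charges are IAO charges. The labelled atoms are C6, N7 and S9 of the chain on the benzene ring and C1 and C2 of chloroethyne; C6-C1 and S9-C2 form at them, and C6-N7 and C1-C2 go from triple bonds as drawn to ring bonds as drawn. Signs aside, the labelled atoms bear about as much charge at the transition state as at the reactant end of the path. Of every 100 steps computed alike whose labelled atoms bear about as much charge, signs aside, at the transition state, acetonitrile in the conductor-like model lowers the barrier in 46, leaves it about the same in 36 and raises it in 18: this step is one of the 18 with the higher barrier; in SMD acetonitrile raises this step's barrier.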